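Two fused rings, a pyrimidine and a triazole, form the core of `c1(c[cH:7][c:1](-[n:5]2[n:4]nc3c(N(CCCC)CC)nc(C)[n:2][c:3]23)[c:6](c1)C(F)([F:9])F)N(C)C`, and a benzene ring hangs on that core by the single bond N5-C1, which runs from a triazole nitrogen to a benzene carbon. The pyrimidine carries a methyl group on the carbon between its two nitrogens, and also an amino nitrogen bearing a butyl group and an ethyl group. The benzene ring carries a dimethylamino group on the carbon opposite C1. Those three groups sit away from the bond in question and take no direct part in the walk. The source of both geometries and energies is the neural network potential OrbMol v2. The moving part is the benzene ring, which turns about N5-C1 while the core stays in place. The step is the passage of two joined aromatic rings through one plane. Next to the axis, C6 bears a trifluoromethyl group, C7 bears a hydrogen, C3 belongs to a fused ring and N4 is bare. C3 is bonded to N2, a pyrimidine nitrogen, and H7 is the atom on C7.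

The drawing leaves several questions open. Which atoms meet as the two ring systems pass through one plane? How far apart do they stay at that moment? What does the passage cost, and do the two end forms differ in energy?

In the starting form the twist about N5-C1 is about 90°, at the top of the barrier 1°, in the final form about 70°. The dihedral angle C3-N5-C1-C6 measures 179° at the top of the barrier. In the flat form C3 lines up with C7, and N4 with C6. Where C3 passes C7, the nearest approach is N2···H7 at 2.12 Å. Where N4 passes C6, N4···F9 closes to 2.68 Å at the top of the barrier. The angle N5-C1-C7 runs from 119° in the starting form to 117° at the top of the barrier and to 119° in the final form. At the top of the barrier N5-C1 measures 1.43 Å; it is 1.42 Å in the starting form and 1.42 Å in the final form.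

The energies complete the answer. Gas-phase electronic energy is meant, measured from the starting form, where nothing else is named. The rotation has a barrier of 5.8 kcal/mol in electronic energy. The barrier is that of a single initial conformer. Thermal terms give 7.2 kcal/mol as the free energy of activation at 298 K (low modes treated after Grimme). The potential imitates ωB97M-V in def2-TZVPD. The end minus the start is 0.1 kcal/mol in electronic energy, too little to call one the lower, and the free energy of the step at 298 K comes to 0.0 kcal/mol. This walk follows one route around the axis. The passage with C3 facing C6 was not computed.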